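We begin at the board with the bonds in play, and we draw the step: `[Au+:3]<-1(<-[C:6]2N(c3c(cc(cc3C)C)C)CCN2c2c(C)cc(cc2C)C)<-[C:7](C)#[C:1]1c1c(c(C2=[N:2]N(CC2)C(=O)c2ccccc2)cc(c1)Cl)[NH2:5]>>[Au:3]([C:1]1c2cc(Cl)cc(C3=[N:2]N(C(c4ccccc4)=O)CC3)c2[NH2+:5][C:7]=1C)<-[C:6]1N(c2c(cc(C)cc2C)C)CCN1c1c(C)cc(cc1C)C`. In the drawing C7-N5 forms while Au3-C7 breaks. The step is the attack of an ortho heteroatom on an aryl alkyne bound to gold. We read the metal next: Au3 holds the alkyne C1-C7 side-on, with the aryl ring on C1 and a methyl group on C7. At the start Au3 bears a dimesityl imidazolidinylidene carbene. The source of the geometries and energies is a neural network potential, OrbMol v2. The system bears a single positive charge overall, and the counterion was left out.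

The forecaster was given the drawing, the kind of step, the method and a note on the starting form, and no number. The forecaster reasoned that the strongly donating carbene at C6 left the gold a mild acid, activating the alkyne without a fierce pull on it. It judged N5 only modestly nucleophilic, its electrons being partly shared with a ring carrying the chlorine and the imine-bearing substituent. It reasoned that N5 had to reach C7 along a bent path forced by the tether and that the methyl group added slight hindrance, yet it judged C7 the natural site, for the methyl helped that carbon carry positive charge while gold slid onto C1 to become a vinyl gold. The forecaster saw the charge ending on an ammonium nitrogen whose protons could lean toward the imine nitrogen N2, which promised to stabilise the late path and the product. Against that it weighed the lack of aromaticity in the new ring around a tetravalent N5, and it settled on a drop of middling depth. It placed the saddle roughly central to slightly late, with gold already shifting to C1.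

Now we turn to the calculation. How far along is the new bond? C7-N5 is 2.27 Å at the top of the barrier and 1.50 Å in the final form. The guess for C7-N5 in the transition state, 2.03 Å, proved 0.24 Å too short. And how far has the gold let go of C7? At the top of the barrier Au3-C7 stands at 2.68 Å; it is 2.24 Å in the starting form and 3.06 Å in the final form. On Au3-C7 at the saddle the forecaster offered 2.62 Å, which is 0.06 Å too short. Next we watch C1, the carbon that stays on the metal. In the starting form Au3-C1 is 2.23 Å, at the top of the barrier 2.08 Å, in the final form 2.04 Å. C1-C7 goes from 1.23 Å through 1.26 Å at the top of the barrier to 1.34 Å. We add the angles to the board. The angle Au3-C1-C7 moves from 74° through 104° at the top of the barrier to 129°, and the angle C6-Au3-C1 is 177° both at the top of the barrier and in the final form. We also track H5 on N5 against the imine nitrogen N2. The distance H5···N2 comes to 2.0 Å at the top of the barrier, against 1.9 Å in the starting form and 2.5 Å in the final form. The guess that the ammonium protons would lean toward N2 did not hold for H5, which moves away from it. OrbMol v2 approximates ωB97M-V/def2-TZVPD, and a small network taught at this level on similar steps corrected the electronic energies. The electronic energies hold no zero-point energy. The measure is gas-phase electronic energy, from the starting form. We read an activation barrier of 13.8 kcal/mol. The barrier belongs to a single initial conformer. The guess of 13.0 kcal/mol for the barrier ended up 0.8 kcal/mol too low. The second minimum sits 12.4 kcal/mol below the first, which leaves an activation barrier of 26.2 kcal/mol for the way back. The guess of -9.0 kcal/mol for the end minus the start was 3.4 kcal/mol too high.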